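Read from the drawing, `N/[C:3](O)=[C:6](\N)[C:2](=[O:1])[OH:9]` is a chain of three carbons. C2 is the carbon of a carboxylic acid group and bears the carbonyl oxygen O1 and the hydroxyl oxygen O9. C6, in the middle, carries an amino group. C3, at the other end, carries an amino group and a hydroxyl group and is drawn with a double bond to C6.

Which bonds must change to reach `N[C:3](O)([OH:9])[C:6](N)=[C:2]=[O:1]`? The hydroxyl oxygen O9 moves from one end of the chain to the other. C2-O9 breaks and C3-O9 forms. C3-C6 drops to a single bond, and C2-C6 rises to a double bond. C3 ends as a saturated carbon with two hydroxyl groups and one amino group, while C6, C2 and O1 are drawn with two double bonds in a row. The reacting atoms C2, C6, C3 and O9 close a ring of four atoms at the transition state.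

What would one expect from the structures alone? The forecaster reasoned that the amino and hydroxyl groups on C3 push electron density toward C6, so that C3 could bear positive character. It pictured the migrating hydroxyl group as a hydroxide-like fragment that would slide along a cation-like chain. The bond from O9 to C2 was expected to stretch before the bond from O9 to C3 closes, and the path should then run in two stages. The forecaster judged the product to be less stable than the conjugated acid, so the transition state should be late. The forecaster thought that a shift through a four-membered ring would lose conjugation on the way, so the barrier should be costly.

Two conventions are needed before the path can be followed: charges are IAO charges and bond orders are Wiberg bond orders in the IAO basis. Further, energies are given in electronic energy at B3LYP-D3(BJ)/def2-SVP in the gas phase, unless something else is named, and a barrier is counted from the minimum at the reactant end of the path.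

Where do the two bonds to O9 stand near the start of the stretch? The calculation gives that at 24% of the stretch of the path in which the bonds change the electronic energy at B3LYP-D3(BJ)/def2-SVP in the gas phase is 54.7 kcal/mol above the minimum at the reactant end of the path, with C3-O9 at 2.07 Å (bond order 0.18), C2-O9 at 1.53 Å (0.75).

Where does the top of the path lie? According to the calculation, the transition state comes at 46% of the stretch of the path in which the bonds change. On the position: the blind forecast that the transition state would be late does not hold: judged by how far the bond changes have come, the transition state is central.

Do the two bonds to O9 change one after the other? For the one, C2-O9 is half changed at 46% of the stretch of the path in which the bonds change, and for the other, C3-O9 is half changed at 46% of that stretch. On the sequence: the blind forecast that C2-O9 would change before C3-O9 along the path does not hold: along the path C2-O9 and C3-O9 change together. On the shape of the path: the forecast that the path would run in two stages does not hold: along the path the bonds change in one stage.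

How high is the top? The calculation gives a barrier of 60.9 kcal/mol in electronic energy above the minimum at the reactant end of the path at B3LYP-D3(BJ)/def2-SVP in the gas phase. On the same geometries the second level gives a barrier of 57.7 kcal/mol in electronic energy above the minimum at the reactant end of the path at ωB97M-V/def2-TZVP//B3LYP-D3(BJ)/def2-SVP in the gas phase. On the height: the blind forecast of 46.0 kcal/mol for the barrier in electronic energy above the minimum at the reactant end of the path at B3LYP-D3(BJ)/def2-SVP in the gas phase was 14.9 kcal/mol too low.

What remains is to look at O9 near the product end, where it sits on C3 beside the other hydroxyl group. The calculation gives that at 98% of the stretch of the path in which the bonds change the electronic energy at B3LYP-D3(BJ)/def2-SVP in the gas phase is 48.8 kcal/mol above the minimum at the reactant end of the path, with C3-O9 at 1.44 Å (bond order 0.88), C2-O9 at 2.38 Å (0.05).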